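Let us put the starting structure on the board, `C/[N:1]=[C:5](\N)[N:8](N)[C:2](=O)O`, and simply read it. N1 carries a methyl group and is drawn with a double bond to C5. C5 is the centre of the amidine-like unit: besides N1 it holds a free amino group and N8. N8 in turn bears an amino group of its own and the carboxylic acid carbon C2, which has its carbonyl oxygen and its hydroxyl group. So N1 and N8 both sit on C5, and C2 hangs on one of them.

Now the product, `C[N:1]([C:2](=O)O)/[C:5](N)=[N:8]/N`. The acid group has changed its nitrogen. The bond C2-N1 forms. The bond N8-C2 breaks. In the drawing N8-C5 rises to a double bond, and C5-N1 drops to a single bond. The methyl group stays on N1, and both amino groups stay where they are. The atoms that take part are N1, C5, N8 and C2, so the reacting atoms close a ring of four at the transition state, with C2 held between the two nitrogens while C5 bridges them on the other side.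

What is open? How many stages does the path have? Where on the path does the transition state lie? How far have C2-N1 and N8-C2 each come there? And how high is the climb?

We need conventions for what comes next: the bond orders are of Wiberg's kind, in the IAO basis, and the level is B3LYP-D3(BJ)/def2-SVP in the gas phase and the energies are given in electronic energy, unless something else is named; a barrier is counted from the minimum at the reactant end of the path.

On the number of stages, the calculation gives a plain answer: the path runs in one stage. That leaves us one saddle point to locate, and we walk from the reactant end toward it with our eyes on C2 and its two nitrogen neighbours. In the middle of the stretch the thing to look at is how C2 is shared between them: at 50% of the stretch of the path in which the bonds change the electronic energy at B3LYP-D3(BJ)/def2-SVP in the gas phase is 47.8 kcal/mol above the minimum at the reactant end of the path, with C2-N1 at 1.63 Å (bond order 0.66), N8-C2 at 1.77 Å (0.53).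

Where is the top from here? According to the calculation, the transition state comes at 52% of the stretch of the path in which the bonds change. Looking at the two bonds to C2 at that place, we find that C2-N1 is further along than N8-C2 at the transition state. As for the character of the saddle point, judged by how far the bond changes have come, the transition state is late.

Now the height. For the migration of the acid group the calculation gives a barrier in electronic energy above the minimum at the reactant end of the path at B3LYP-D3(BJ)/def2-SVP in the gas phase that comes to 47.9 kcal/mol. On the same geometries the second level gives a barrier in electronic energy above the minimum at the reactant end of the path at ωB97M-V/def2-TZVP//B3LYP-D3(BJ)/def2-SVP in the gas phase that comes to 43.9 kcal/mol.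

What remains is the far side of the hill. There we look again at C2, at its distance to the nitrogen it has left and at its hold on the nitrogen that carries the methyl group, and we ask where the energy stands once the bond changes have run their course: at 100% of the stretch of the path in which the bonds change the electronic energy at B3LYP-D3(BJ)/def2-SVP in the gas phase is 29.8 kcal/mol above the minimum at the reactant end of the path, with C2-N1 at 1.45 Å (bond order 0.92), N8-C2 at 2.50 Å (0.04).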